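`C[c:3]1[n:8][cH:9][cH:11][n:7][n:10]1.C[C:6](C)=[CH2:5]>>C[C@:3]12[N:8]=[CH:9][C@H:11]([N:7]=[N:10]1)[C:6](C)(C)[CH2:5]2`

`C[c:3]1[n:8][cH:9][cH:11][n:7][n:10]1.C[C:6](C(F)(F)F)=[CH2:5]>>C[C@@:3]12[N:8]=[CH:9][C@@H:11]([N:7]=[N:10]1)[C@:6](C)(C(F)(F)F)[CH2:5]2`

Taken from left to right as drawn, each of the two reactions is a Diels-Alder reaction of an azine with an alkene or allene.

One swap separates the two structures: one of the two methyl groups on C6 of the alkene in the methyl member is a trifluoromethyl group in the trifluoromethyl member. Left-hand side of each: two separate molecules. One is the azine, a six-membered ring of C3, N8, C9, C11, N7 and N10, with a methyl group on C3. The other is the alkene, with its methylene end C5 double-bonded to C6. Right-hand side of each: one bicyclic molecule, with C3 and C11 as bridgeheads and three bridges between them, N10-N7, N8-C9 and C5-C6. Two bonds form, C3-C5 and C11-C6. The alkene's double bond is gone: C5-C6 drops to a single bond. In the azine ring, N10-N7 rises to a double bond, and so does N8-C9, while C3-N10, N7-C11, C3-N8 and C9-C11 each drop to a single bond. The changed group sits on C6 on each side, directly on an atom whose bonds change. On the left, C6 is an end of the double bond. On the right, C6 is bonded to C5 and C11, so the group stands on one end of the new bond C11-C6.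

The reaction energies compared are electronic ones, for the gas phase; one definition serves both members: right-hand side less left-hand side, taken between the separate, relaxed molecules of the two sides; structures are not part of the comparison: reactants and products are those optimised at B3LYP-D3(BJ)/def2-SVP for both levels; a difference of 1.0 kcal/mol or less is too close to call; above that, the lower reaction energy is the more negative or less positive one.

For the reaction energy at B3LYP-D3(BJ)/def2-SVP the calculation returns -12.5 kcal/mol for the methyl member and -14.1 kcal/mol for the trifluoromethyl member: the trifluoromethyl member is lower in reaction energy by 1.6 kcal/mol.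

At B3LYP-D3(BJ)/def2-TZVP the methyl member shows a reaction energy of -6.9 kcal/mol, the trifluoromethyl member one of -6.9 kcal/mol; the two are the same to the tenth: too close to call.

The difference, the trifluoromethyl member's reaction energy less the methyl member's, is what a formal exchange would cost or give: the trifluoromethyl member's reaction forwards together with the methyl member's backwards.

On going from B3LYP-D3(BJ)/def2-SVP to B3LYP-D3(BJ)/def2-TZVP the reaction energy of the methyl member shifts by +5.6 kcal/mol, the one of the trifluoromethyl member by +7.2 kcal/mol: the difference goes from -1.6 kcal/mol to 0.0 kcal/mol, a change of 1.6 kcal/mol.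

From 277 reactions of this class 319 pairs were formed and counted: by size, reaction energies shift by 5.9 kcal/mol in the median and differences change by 0.6 kcal/mol; eight in ten differences change by no more than 1.2 kcal/mol; 233 pairs can be ranked at B3LYP-D3(BJ)/def2-SVP, and at B3LYP-D3(BJ)/def2-TZVP the ranking is unchanged in 206, reversed in none and lost, as too close, in 27; this pair is one of the pairs counted for the class.

For a pair of the class that was not counted, the difference at B3LYP-D3(BJ)/def2-TZVP can be put equal to the one at B3LYP-D3(BJ)/def2-SVP, a rule that is off by 1.2 kcal/mol or less eight times out of ten; the lower member stays the lower in 206 of 233 pairs that can be ranked; one reaction energy alone shifts by 5.9 kcal/mol in the median, at least double the 0.6 kcal/mol of a difference; agreement between the two settings is counted; the accuracy of either level is a separate matter.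

This pair: a change of 1.6 kcal/mol in the difference, outside the 1.2 kcal/mol that covers eight pairs in ten; at B3LYP-D3(BJ)/def2-SVP the lower reaction energy belongs to the trifluoromethyl member; at B3LYP-D3(BJ)/def2-TZVP the call is too close.

How often such an estimate holds was counted on some computed cases of the class; for further cases it may hold less often.

For steps of this kind the more reliable ωB97M-V/def2-TZVP puts the reaction energy about 10 kcal/mol lower than B3LYP-D3(BJ)/def2-TZVP does.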